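In `C[CH2:2][CH2:3][C:7](O)(O)[N:8]=O` the carbon C7 carries two hydroxyl groups, the nitroso nitrogen N8 and the methylene carbon C3. C3 in turn is bonded to the methylene carbon C2, and a terminal methyl group sits on C2. The products are `O[C:7](O)=[CH2:3]` and `C[CH2:2][N:8]=O`, and a comparison of the two sides of `C[CH2:2][CH2:3][C:7](O)(O)[N:8]=O>>O[C:7](O)=[CH2:3].C[CH2:2][N:8]=O` shows what has to happen. The bond C3-C2 breaks and the bond C7-N8 breaks. A new bond C2-N8 forms, so the nitroso group ends up on the ethyl fragment. The bond C7-C3 rises to a double bond, and both hydroxyl groups remain on C7. At the saddle point the four reacting atoms C2, C3, C7 and N8 make up a ring of four atoms.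

Two sigma bonds are given up and one sigma bond is made within that ring, with no other atom taking part. How high is the barrier of such an exchange, what is the energy balance between the two ends of the path, and how much does either number depend on the level at which it is evaluated? A convention is needed before any energy is quoted: the level is B3LYP-D3(BJ)/def2-SVP in the gas phase and the energies are given in electronic energy, unless something else is named; a barrier is counted from the minimum at the reactant end of the path.

For the climb, the calculation gives a 64.4 kcal/mol barrier in electronic energy above the minimum at the reactant end of the path at B3LYP-D3(BJ)/def2-SVP in the gas phase. For the balance between the two ends it gives a reaction energy of 17.4 kcal/mol in electronic energy between the minima at the two ends of the path at B3LYP-D3(BJ)/def2-SVP in the gas phase.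

The remaining levels are single points on the same set of optimised structures. The nearest in name omits the dispersion correction; there the calculation gives a 65.1 kcal/mol barrier in electronic energy above the minimum at the reactant end of the path at B3LYP/def2-SVP//B3LYP-D3(BJ)/def2-SVP in the gas phase. As for the shift, in electronic energy in the gas phase, the change from B3LYP-D3(BJ)/def2-SVP to B3LYP/def2-SVP//B3LYP-D3(BJ)/def2-SVP moves the barrier, counted from the minimum at the reactant end of the path, by 0.8 kcal/mol, which counts as about the same. The balance of the step comes out as a reaction energy of 15.3 kcal/mol in electronic energy between the minima at the two ends of the path at B3LYP/def2-SVP//B3LYP-D3(BJ)/def2-SVP in the gas phase.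

The third level changes both the functional and the basis set. Here the calculation gives a 72.8 kcal/mol barrier in electronic energy above the minimum at the reactant end of the path at ωB97M-V/def2-TZVP//B3LYP-D3(BJ)/def2-SVP in the gas phase, and the step has a reaction energy of 18.8 kcal/mol in electronic energy between the minima at the two ends of the path at ωB97M-V/def2-TZVP//B3LYP-D3(BJ)/def2-SVP in the gas phase. Set against the geometry's own level, in electronic energy in the gas phase, the change from B3LYP-D3(BJ)/def2-SVP to ωB97M-V/def2-TZVP//B3LYP-D3(BJ)/def2-SVP raises the barrier, counted from the minimum at the reactant end of the path, by 8.4 kcal/mol.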